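Notes on one step. The forecaster saw the structures, the bonds that change, the level and the medium, and saw no number of the calculation.

Reaction as drawn: `c1(c(C(F)(F)F)nn(c1)C)C(=O)Nc1c[cH:11][c:3]([cH:8][c:10]1[O:2][C:9]([CH:5]=[CH2:1])(C)C)Cl>>C[C:9](=[CH:5][CH2:1][C@H:8]1[C:3](=[CH:11]C=C(NC(c2c(C(F)(F)F)nn(C)c2)=O)[C:10]1=[O:2])Cl)C`

In kind, the step is the Claisen rearrangement of an allyl aryl ether.

In the reactant O2 joins ring carbon C10 to C9, and C9 bears two methyl groups and the vinyl unit of C5 and C1. The benzene ring carries C8, a carbon with one hydrogen, between C10 and C3, and C3 bears the chlorine. The other ring neighbour of C10 bears the amide nitrogen, and the amide carbonyl sits on a pyrazole ring with an N-methyl group and a trifluoromethyl group. As drawn, C1-C8 forms and C9-O2 breaks. O2-C10 becomes a double bond, and so does C5-C9, while C1-C5 becomes single. In the ring, C10-C8 and C8-C3 drop to single bonds and C3-C11 becomes a double bond. In the product the ring is no longer a benzene ring.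

The forecaster reasoned that the ring would lose its aromatic character in the product. That loss should push the barrier up. The forecaster expected the two methyl groups on C9 to weaken the carbon-oxygen bond and to stabilise a partial positive charge on the allyl fragment. That should pull the barrier back down. The chlorine on C3 should add only a slight cost. The trifluoromethyl pyrazole group should be too remote to matter. The forecaster inferred one value for the barrier from these effects. The forecaster pictured a loose transition state with both partial bonds long. The forecaster expected C9-O2 to be well stretched because of the tertiary carbon C9. The forming C1-C8 bond should be the longer of the two, since bond making should be less advanced than cleavage.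

The structures and energies come from the neural network potential OrbMol v2.

Counting starts at the path's first minimum, with gas-phase electronic energy.

For this step the computation finds a barrier that comes to 29.5 kcal/mol. The blind guess of 31.0 kcal/mol for the barrier lies 1.5 kcal/mol over the calculated value. The product side comes with a reaction energy that comes to 4.6 kcal/mol from one end of the path to the other. The path was followed from a single initial conformer.

Now the bonds at the transition state. The Wiberg bond orders come from GFN2-xTB. The two bonds that form and break show a bond order of 0.30 for C1-C8 at the saddle and a bond order of 0.24 for C9-O2. Around the ring there is a bond order of 1.21 for C10-C8, a bond order of 1.26 for C8-C3 and a bond order of 1.52 for C3-C11. The carbonyl and allyl bonds show a bond order of 1.45 for O2-C10, a bond order of 1.40 for C5-C9 and a bond order of 1.51 for C1-C5.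

Then the distances, the new bond to begin with. The product has C1-C8 measuring 1.57 Å at the path's end, and the saddle point has C1-C8 of length 2.21 Å in the transition structure. The forecast of 2.50 Å for C1-C8 is 0.29 Å longer than the calculated value.

Now the ether bond. The reactant has C9-O2 of length 1.46 Å at the path's start, and the saddle point has C9-O2 at 2.17 Å in the transition structure. The forecast of 2.40 Å for C9-O2 is 0.23 Å longer than the calculated value. The potential mimics ωB97M-V with def2-TZVPD. The energy of the saddle point was lowered by three tenths of a kcal/mol, a correction fitted to DFT on similar steps.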